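`C[C:8](N)([CH:6]=[C:4](N)N)[NH2:2]`

Reading the drawing: C8 carries a methyl group, a second amino group, the amino nitrogen N2 and C6, and it bears no hydrogen. C6 is a CH unit joined by a double bond to C4. C4 bears two amino groups and has no bond to N2 yet.

The step as drawn: `C[C:8](N)([CH:6]=[C:4](N)N)[NH2:2]>>C/[C:8](N)=[CH:6]\[C:4](N)(N)[NH2:2]`. N2 moves from C8 to C4. C4-N2 forms and C8-N2 breaks, while C4-C6 drops to a single bond and C8-C6 rises to a double bond. At the transition state the reacting atoms form a ring of four atoms.

From the structures alone, the forecaster reasoned that a tight crossing of N2 over three carbons would be awkward. It expected the departure of N2 from C8 to dominate the path, with C8-N2 changing before C4-N2. Positive charge at C8 should find support from the amino and methyl groups there. That charge should also spread through C6 onto C4 and its two amino groups. The forecaster pictured two phases through one saddle: C8-N2 would lengthen, then N2 would swing over and C4-N2 would close. The forecaster judged the two ends comparable in type, so the saddle should sit near the middle of the path. The forecaster inferred that the same stabilisation would keep the barrier down for a formally forbidden shift.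

Now the path. What follows is electronic energy at B3LYP-D3(BJ)/def2-SVP in the gas phase wherever nothing else is named, with each barrier counted from the minimum at the reactant end of the path. Also, the bond orders are of Wiberg's kind, in the IAO basis.

Look at C8-N2 and C4-N2 on the climb: at 25% of the stretch of the path in which the bonds change the electronic energy at B3LYP-D3(BJ)/def2-SVP in the gas phase is 52.0 kcal/mol above the minimum at the reactant end of the path, with C4-N2 at 2.65 Å (bond order 0.07), C8-N2 at 2.13 Å (0.57).

Where does the transition state lie? The transition state lies at 49% of the stretch of the path in which the bonds change. The blind forecast that the transition state would be central holds: the two forming and breaking bonds have made 49% of their change in bond order at the transition state, on average: by that measure (under 40% early, over 60% late) it is central; where it lies on the way, in per cent of the stretch, is another measure.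

How high is the saddle? The calculation gives a barrier of 65.1 kcal/mol in electronic energy above the minimum at the reactant end of the path at ωB97M-V/def2-TZVP//B3LYP-D3(BJ)/def2-SVP in the gas phase. The path's own figure is a barrier of 62.5 kcal/mol in electronic energy above the minimum at the reactant end of the path at B3LYP-D3(BJ)/def2-SVP in the gas phase. The blind forecast of 34.0 kcal/mol for the barrier in electronic energy above the minimum at the reactant end of the path at B3LYP-D3(BJ)/def2-SVP in the gas phase lies 28.5 kcal/mol under the calculated value.

Do the two bonds to N2 change together or one after the other? The blind forecast that C8-N2 would change before C4-N2 along the path holds: along the path C4-N2 lags behind C8-N2. In numbers, C8-N2 is half changed at 31% of the stretch of the path in which the bonds change, and C4-N2 is half changed at 68% of that stretch. The blind forecast that the path would run in two stages does not hold: the path runs in one stage.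

Back to C4-N2 and C8-N2 at the next point: at 75% of the stretch of the path in which the bonds change the electronic energy at B3LYP-D3(BJ)/def2-SVP in the gas phase is 50.8 kcal/mol above the minimum at the reactant end of the path, with C4-N2 at 2.08 Å (bond order 0.59), C8-N2 at 2.66 Å (0.07).

At 75% of that stretch the path is not yet at its end: the energy there lies 44.6 kcal/mol above the minimum at the product end of the path. The step carries a reaction energy of 6.2 kcal/mol in electronic energy between the minima at the two ends of the path at B3LYP-D3(BJ)/def2-SVP in the gas phase.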